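Five bonds are at issue in `CC/[CH:2]=[CH:5]/C(=[OH+])[C:6](Cl)=[CH2:1]>>CC[C@H:2]1[CH2:1][C+:6](Cl)C(O)=[CH:5]1`: C1-C2 has to form, while C1-C6, C2-C5 and the carbon-oxygen bond, all drawn double in the reactant, drop to single bonds, and the bond from the carbonyl carbon to C5 rises to a double bond. As drawn, from left to right, this step is a Nazarov cyclisation. The reactant is an open-chain cation with seven carbons in its longest chain. At the centre of the reacting part stands a carbonyl carbon that carries no label. It is bonded to C5 and to C6, and its oxygen bears one hydrogen and the formal positive charge. A carbon-carbon double bond lies on either side of this carbon. On one side, C6 bears the chlorine atom and C1 is a bare methylene end with two hydrogens. On the other side, C5 bears one hydrogen, and C2 bears one hydrogen and the ethyl group. The ethyl group and the carbonyl carbon are drawn trans across C2-C5. The five atoms C1, C6, the carbonyl carbon, C5 and C2 form an unbranched run, with C1 and C2 at its two ends. The one new bond therefore joins the ends of that run, and nothing in the drawing has to be broken outright. The product holds a five-membered carbon ring closed by C1-C2. In it, C2 is a stereocentre bearing the ethyl group, and C1 is a ring methylene. C6 bears the chlorine atom and now the formal positive charge. The oxygen is a neutral hydroxyl group, on a carbon that is double-bonded to C5. Both barriers are electronic energies in the gas phase, counted from the reactant at its lowest located minimum, on geometries from B3LYP-D3(BJ)/def2-SVP. 24.0 kcal/mol at B3LYP/def2-SVP, 22.4 kcal/mol at B3LYP-D3(BJ)/def2-SVP: this step's barrier moves by -1.6 kcal/mol between the two. Eight of ten of the 130 steps of its class computed alike show a move between -2.3 kcal/mol and -0.6 kcal/mol, with a median of -1.5 kcal/mol: this step lies inside that span. What to allow for on a next step of this class computed alike: 0.9 kcal/mol around the barrier at B3LYP/def2-SVP with the class's median added, as in eight of ten or more of these steps. This step's own sum, 22.5 kcal/mol, misses its barrier at B3LYP-D3(BJ)/def2-SVP by 0.1 kcal/mol: within the allowance; taken as it is, the barrier at B3LYP/def2-SVP misses that at B3LYP-D3(BJ)/def2-SVP by 1.6 kcal/mol; this step is itself among the 130 steps counted.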